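`[CH:9]#[N+:4][NH-:2].CC(C)O[CH:1]=[CH2:3]`

The ring of atoms in which the bonds change has five members, C9, N4, N2, C3 and C1, and the step as drawn is `[CH:9]#[N+:4][NH-:2].CC(C)O[CH:1]=[CH2:3]>>CC(C)O[C@H:1]1[CH:9]=[N:4][NH:2][CH2:3]1`.

As drawn, from left to right, this step is a 1,3-dipolar cycloaddition of a nitrile imine to an alkene.

What are the two molecules on the left? One is the nitrile imine `[CH:9]#[N+:4][NH-:2]`: C9 carries one hydrogen and a triple bond to N4, N4 bears a formal positive charge, and N2 bears one hydrogen and a formal negative charge. The other is the isopropyl vinyl ether `[CH2:3]=[CH:1]OC(C)C`, with its double bond between C1 and C3.

What stands on the right? One molecule, `CC(C)O[C@H]1C=NNC1`, whose five-membered ring bears no formal charge.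

Which bonds are new, and which are gone? C9-C1 forms at the alkene carbon that holds the isopropoxy group, and N2-C3 forms at the methylene end. None of the drawn bonds is gone. C9-N4 drops to a double bond, and C1-C3 drops to a single bond.

What does the product have at C1 that the ether lacks? A stereocentre, drawn in one configuration.

The class is one in which two molecules become one; geometries, harmonic frequencies and energies are all computed at B3LYP-D3(BJ)/def2-SVP in the gas phase; the two reaction energies told here are taken between the separate, relaxed molecules of the two sides, as the product side's energy less the reactant side's; 298.15 K, every species an ideal gas at 1 atm.

The electronic reaction energy of this step, -56.7 kcal/mol, becomes -38.9 kcal/mol in free energy: the correction amounts to +17.8 kcal/mol.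

The entropy term alone comes to +13.5 kcal/mol: the product is one molecule where two moved and turned freely, and that motion is now vibration; the remaining +4.3 kcal/mol of the correction comes from zero-point energy and thermal enthalpy.

Leaving the class aside and counting all 22,021 computed steps in which two molecules become one, none larger than 28 non-hydrogen atoms, +18.1 kcal/mol is the median correction, and from +16.1 kcal/mol to +19.7 kcal/mol lie four in five; a step of an unknown class can go by this: add 18.1 kcal/mol to its electronic reaction energy, give or take 2.0 kcal/mol. That count is mostly of cycloadditions, though, and a whole class of any kind can lie outside its margin, often at about 15 kcal/mol.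

The 324 steps counted for this class have their median correction at +19.0 kcal/mol, and four in five of the corrections lie between +18.1 kcal/mol and +20.4 kcal/mol; this step's own correction lies under that range.

With the class known, add 19.0 kcal/mol to a further step's electronic reaction energy to get the one in free energy, with a margin of 1.4 kcal/mol, as far as that range reaches from the median; both margins are on the correction between the two kinds of energy, neither on the level's own error.

This step by the coarser rule: -38.6 kcal/mol, against -38.9 kcal/mol from the calculation, a gap of 0.3 kcal/mol, inside that rule's margin of 2.0 kcal/mol.

With the class's median instead, -56.7 kcal/mol plus 19.0 kcal/mol makes -37.7 kcal/mol, 1.2 kcal/mol away from the computed -38.9 kcal/mol, inside the class's margin of 1.4 kcal/mol; on this step the rule by the count of molecules is the closer of the two; since the class's margin is the longer side of the class's range, a step beyond the end nearer the median can still lie inside that margin.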